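`Clc1ccc(-[c:10]2[cH:7]cc[c:4]([O:3][CH2:5][CH:9]=[CH2:11])[cH:2]2)cc1`

The forecaster thought of a sigmatropic shift on seeing the two structures, with the allyl group passing from the ether oxygen O3 to the ring carbon C2 in a single transition state. The reactant is `[CH2:11]=[CH:9][CH2:5][O:3][c:4]1cc[cH:7][c:10](-c2ccc(Cl)cc2)[cH:2]1`, and the product is `[CH2:5]=[CH:9][CH2:11][C@H:2]1[C:4](=[O:3])C=C[CH:7]=[C:10]1c1ccc(Cl)cc1`. In the reactant, O3 is bonded to C4 and to the methylene end C5 of the allyl group. C2 lies between C4 and C10, and C10 carries the chlorophenyl group. O3-C5 breaks and C2-C11 forms. C4-O3 rises to a double bond, C5-C9 rises to a double bond, and C9-C11 drops to a single bond. In the ring of the product, C2-C4 and C10-C2 are single bonds, and C7-C10 is a double bond. The transition state has the shape of a chair, and six of the labelled atoms form its ring: C2, C4, O3, C5, C9 and C11.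

The forecaster reasoned that the step would be demanding because the ring would have to give up its aromatic sextet on the way to the dienone. It reasoned that the chlorophenyl group on C10 would hinder the approach of C11 and slightly raise the barrier. It thought that the same group should also conjugate with the emerging diene and stabilise the dienone character a little. The forecaster expected these two effects to nearly offset each other, and it expected a barrier in the usual range for a shift of this kind of aryl ether. For the geometry, the forecaster reasoned that the breaking and forming bonds would be similar in extent. It expected C2-C11 to be slightly the longer of the two, since it thought a carbon-carbon bond intrinsically longer than a carbon-oxygen bond. The forecaster concluded that the transition state would be central, balanced between bond breaking and bond making.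

Barriers are counted from the reactant at its lowest located minimum; unless something else is named they are given in free energy (low modes after Grimme, 1 atm), in the gas phase, at ωB97M-V/def2-TZVP//B3LYP-D3(BJ)/def2-SVP. Over the whole step the calculation has a reaction energy of 8.1 kcal/mol in free energy (low modes after Grimme, 1 atm) between the separate, relaxed molecules of the two sides at ωB97M-V/def2-TZVP//B3LYP-D3(BJ)/def2-SVP in the gas phase. For the climb to the transition state it yields a barrier in free energy (low modes after Grimme, 1 atm) above the reactant at its lowest located minimum at ωB97M-V/def2-TZVP//B3LYP-D3(BJ)/def2-SVP in the gas phase that comes to 38.6 kcal/mol. The blind forecast of 33.0 kcal/mol for the barrier in free energy (low modes after Grimme, 1 atm) above the reactant at its lowest located minimum at ωB97M-V/def2-TZVP//B3LYP-D3(BJ)/def2-SVP in the gas phase lies 5.6 kcal/mol under the calculated value.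

In the geometry, the breaking bond begins with O3-C5 at 1.42 Å at the reactant end of the path and reaches O3-C5 at 2.11 Å at the transition state. The forecast of 2.12 Å for O3-C5 is 0.01 Å longer than the calculated value and counts as a hit. Counted back from the product, the new bond goes from C2-C11 at 1.57 Å at the product end of the path to C2-C11 at 2.20 Å at the transition state. The forecast of 2.20 Å for C2-C11 is exactly the calculated value and counts as a hit.

How far have the bonds come at this point of the path? Bond orders are Wiberg bond orders in the IAO basis and charges are IAO charges, at B3LYP-D3(BJ)/def2-SVP. The two bonds in question carry a bond order of 0.30 for O3-C5 at the transition state and a bond order of 0.37 for C2-C11. Next to the oxygen, the cyclic array has a bond order of 1.43 for C4-O3 and a bond order of 1.18 for C2-C4. The allyl unit has a bond order of 1.51 for C5-C9 and a bond order of 1.43 for C9-C11. In the ring that bears the chlorophenyl group, the two remaining bonds have a bond order of 1.22 for C10-C2 and a bond order of 1.51 for C7-C10. O3-C5 has made 68% of its change in bond order, and C2-C11 has made 40% of its change in bond order. By this measure, bond breaking is ahead of bond making, so the two are less balanced than the forecaster expected. The two forming and breaking bonds have made 54% of their change in bond order on average, and the structure has a synchronicity of 0.73 at the transition state. The blind forecast that the transition state would be central holds: this is a central transition state.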